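`CC[C:4]1=[C:1](C(=O)OC)[C:3](=[O:2])[C:7](=[O:6])[N:5]1C>>CC/[C:4]([C:1](C(=O)OC)=[C:3]=[O:2])=[N:5]\C.[C-:7]#[O+:6]`

`COC(=O)[C:1]1=[C:4](c2ccccc2F)[N:5](C)[C:7](=[O:6])[C:3]1=[O:2]>>COC(=O)[C:1](/[C:4](c1ccccc1F)=[N:5]/C)=[C:3]=[O:2].[C-:7]#[O+:6]`

One class holds both reactions shown: taken from left to right as drawn, either one is a loss of carbon monoxide from a pyrrole-2,3-dione to an imidoylketene.

A single group separates the two reactions: C4 bears an ethyl group in the ethyl member and a 2-fluorophenyl group in the 2-fluorophenyl member. On the left-hand side, each member is one molecule built on a five-membered ring of one nitrogen and four carbons. Around that ring run N5, C4, C1, C3 and C7; C3 carries O2 and C7 carries O6, each as a carbonyl oxygen, and C1 and C4 share the double bond of the ring. On the right-hand side stand two molecules: an open-chain imidoylketene and carbon monoxide. N5-C7 and C7-C3 are gone, and with them the nitrogen-containing ring. C7 and O6 make up the carbon monoxide, joined by a triple bond where the left-hand side has a double bond. In the imidoylketene, N5-C4 rises to a double bond, C3-C1 rises to a double bond, and C1-C4 drops to a single bond. C1, C3 and O2 form the ketene unit; C4 and N5 form the imine unit. The changed group stands on C4 on both sides, directly on an atom whose bonds change. The fluorine of the 2-fluorophenyl group stands on the ring carbon adjacent to the one bonded to C4.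

At neither level is a structure relaxed again: reactants and products stand as optimised at B3LYP-D3(BJ)/def2-SVP; one definition serves both members: right-hand side less left-hand side, taken between the separate, relaxed molecules of the two sides; neither the kind of energy nor the medium changes: each number is an electronic reaction energy in the gas phase; which member has the lower, that is the more negative, reaction energy is said only for differences above 1.0 kcal/mol.

The ethyl member has a reaction energy of 31.8 kcal/mol at M06-2X/def2-TZVP, the 2-fluorophenyl member one of 28.4 kcal/mol: the 2-fluorophenyl member is lower in reaction energy by 3.4 kcal/mol.

At ωB97M-V/def2-TZVP the reaction energy of the ethyl member is 31.8 kcal/mol and that of the 2-fluorophenyl member 28.4 kcal/mol: a difference of 3.4 kcal/mol, and the 2-fluorophenyl member lies lower.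

The 2-fluorophenyl member's reaction energy less the ethyl member's equals the energy of an exchange on paper, in which the 2-fluorophenyl member's reaction runs forwards and the ethyl member's backwards.

Between M06-2X/def2-TZVP and ωB97M-V/def2-TZVP the shifts in reaction energy are 0.0 kcal/mol for the ethyl member, 0.0 kcal/mol for the 2-fluorophenyl member: the difference stays at -3.4 kcal/mol, the same to the tenth.

For 252 counted pairs from 158 reactions of the class, one reaction energy shifts by 0.3 kcal/mol and a pair's difference by 0.3 kcal/mol (median sizes); in eight pairs out of ten the difference changes by 0.6 kcal/mol at most; for the 190 pairs that can be ranked at M06-2X/def2-TZVP, the ranking at ωB97M-V/def2-TZVP is the same in 181, reversed in none and too close to call in 9; this pair was itself counted for the class.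

Looking ahead to the next pair of this class, the difference at M06-2X/def2-TZVP is kept as the estimate at ωB97M-V/def2-TZVP, with 0.6 kcal/mol either way covering eight cases out of ten; of the 190 ranked pairs the ranking survives in 181; for a single reaction energy the median shift, 0.3 kcal/mol, is not above the 0.3 kcal/mol by which a difference changes; the counts compare one setting with the other and give no verdict on either level.

The rule holds exactly here: the difference is the same to the tenth at both settings; the 2-fluorophenyl member stays the lower member, at M06-2X/def2-TZVP and at ωB97M-V/def2-TZVP.

How often such an estimate holds was counted on some computed cases of the class; for further cases it may hold less often.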